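You ask: how high is the barrier of this step, when one saddle point seems to carry so many numbers? Let us begin with the drawing, `FC(F)(F)c1ccc([C:8]2=[C:7](Cl)[CH2:9][C:5](=[O:1])[CH2:3]2)cc1>>[O+:1]#[C-:5].FC(F)(F)c1ccc([C:8]([C:7](Cl)=[CH2:9])=[CH2:3])cc1`. The carbonyl carbon C5 sits in a five-membered ring, flanked by the two methylene carbons C3 and C9. C9 is bonded to C7, which bears the chlorine. C3 is bonded to C8, which bears the aryl ring with its trifluoromethyl group. C7 and C8 share the ring double bond. Across the arrow, C3-C5 and C9-C5 break, C9-C7 and C8-C3 rise to double bonds, and C7-C8 drops to a single bond.

As drawn, from left to right, this step is a cheletropic loss of carbon monoxide from a cyclic ketone to a diene.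

The forecaster reasoned that both carbon-carbon bonds must stretch before the carbon monoxide reaches its triple-bonded form, and that this stretching should make up the climb. It reasoned that two carbon-carbon single bonds would be traded for one very strong carbon-oxygen triple bond and a conjugated diene. The forecaster expected the step to be uphill in electronic energy, at roughly the usual cost of splitting a small molecule from a five-membered ring.

Now for the numbers, and one convention comes ahead of them: unless something else is named, an energy here is an electronic energy at ωB97M-V/def2-TZVP on geometries from B3LYP-D3(BJ)/def2-SVP in the gas phase, and a barrier is counted from the reactant at its lowest located minimum. For the bare climb, the calculation finds a barrier in electronic energy above the reactant at its lowest located minimum at ωB97M-V/def2-TZVP//B3LYP-D3(BJ)/def2-SVP in the gas phase that comes to 57.8 kcal/mol. The blind forecast of 47.0 kcal/mol for the barrier in electronic energy above the reactant at its lowest located minimum at ωB97M-V/def2-TZVP//B3LYP-D3(BJ)/def2-SVP in the gas phase lies 10.8 kcal/mol under the calculated value.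

Next on the ladder of energies stands a barrier in electronic energy with zero-point energy above the reactant at its lowest located minimum at ωB97M-V/def2-TZVP//B3LYP-D3(BJ)/def2-SVP in the gas phase that comes to 55.0 kcal/mol. Then comes a barrier in enthalpy above the reactant at its lowest located minimum at ωB97M-V/def2-TZVP//B3LYP-D3(BJ)/def2-SVP in the gas phase that comes to 55.4 kcal/mol. The free energy of activation is the difference in free energy between the saddle point and the reactant at a given temperature and pressure. For that quantity we have a barrier in free energy (harmonic, 1 atm) above the reactant at its lowest located minimum at ωB97M-V/def2-TZVP//B3LYP-D3(BJ)/def2-SVP in the gas phase that comes to 54.7 kcal/mol. The other standard state brings a barrier in free energy (harmonic, 1 M) above the reactant at its lowest located minimum at ωB97M-V/def2-TZVP//B3LYP-D3(BJ)/def2-SVP in the gas phase that comes to 54.7 kcal/mol. The treatment of the low modes brings a barrier in free energy (low modes after Grimme, 1 atm) above the reactant at its lowest located minimum at ωB97M-V/def2-TZVP//B3LYP-D3(BJ)/def2-SVP in the gas phase that comes to 54.8 kcal/mol, and the standard state once more brings a barrier in free energy (low modes after Grimme, 1 M) above the reactant at its lowest located minimum at ωB97M-V/def2-TZVP//B3LYP-D3(BJ)/def2-SVP in the gas phase that comes to 54.8 kcal/mol. For one further view, going from electronic energy to free energy (harmonic, 1 atm) at B3LYP-D3(BJ)/def2-SVP in the gas phase lowers the barrier, counted from the reactant at its lowest located minimum, by 3.1 kcal/mol.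

Now to the method: keeping the structures of the saddle point and of the minima on both sides as B3LYP-D3(BJ)/def2-SVP gave them, the barrier in electronic energy above the reactant at its lowest located minimum in the gas phase is 56.9 kcal/mol at B3LYP-D3(BJ)/def2-SVP, 53.0 kcal/mol at B3LYP-D3(BJ)/def2-TZVP, 60.7 kcal/mol at ωB97X-D/6-311+G(d,p), 64.7 kcal/mol at ωB97X-D/def2-SVP and 57.8 kcal/mol at ωB97M-V/def2-TZVP. Taking the shifts one at a time, set against B3LYP-D3(BJ)/def2-SVP, B3LYP-D3(BJ)/def2-TZVP//B3LYP-D3(BJ)/def2-SVP lowers the barrier, counted from the reactant at its lowest located minimum, by 3.9 kcal/mol, both in electronic energy in the gas phase. In the same comparison, set against B3LYP-D3(BJ)/def2-SVP, ωB97X-D/6-311+G(d,p)//B3LYP-D3(BJ)/def2-SVP raises the barrier, counted from the reactant at its lowest located minimum, by 3.8 kcal/mol, both in electronic energy in the gas phase. The third entry completes the set: set against B3LYP-D3(BJ)/def2-SVP, ωB97X-D/def2-SVP//B3LYP-D3(BJ)/def2-SVP raises the barrier, counted from the reactant at its lowest located minimum, by 7.8 kcal/mol, both in electronic energy in the gas phase.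

Finally, where does the step lead? The path ends with a 24.2 kcal/mol reaction energy in electronic energy between the minima at the two ends of the path at ωB97M-V/def2-TZVP//B3LYP-D3(BJ)/def2-SVP in the gas phase. Beside it stands a 30.0 kcal/mol reaction energy in electronic energy between the minima at the two ends of the path at B3LYP-D3(BJ)/def2-SVP in the gas phase. The calculation also reports a 25.5 kcal/mol reaction energy in electronic energy between the separate, relaxed molecules of the two sides at ωB97M-V/def2-TZVP//B3LYP-D3(BJ)/def2-SVP in the gas phase. The blind forecast of 17.0 kcal/mol for the reaction energy in electronic energy between the separate, relaxed molecules of the two sides at ωB97M-V/def2-TZVP//B3LYP-D3(BJ)/def2-SVP in the gas phase lies 8.5 kcal/mol under the calculated value.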